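The bonds that have to be made and broken can be read from the labelled reaction, `Brc1ccc([CH2:5][CH2:6][O:1][CH:2]=[O:8])cc1>>[OH:8][CH:2]=[O:1].Brc1ccc([CH:5]=[CH2:6])cc1`. As drawn, from left to right, this step is an ester pyrolysis (syn elimination of an acid from a carboxylic or carbonic ester). The left side is one molecule, `O=COCCc1ccc(Br)cc1`, the formate ester of a bromophenyl-substituted ethanol. The right side is two molecules: formic acid, `O=CO`, and the bromostyrene `C=Cc1ccc(Br)cc1`.

One bond forms, H5-O8, and two break, H5-C5 and C6-O1. H5 leaves carbon C5 and ends on O8, the carbonyl oxygen of the ester group. C6-O1 joins the ethyl chain to the ester oxygen, and its loss separates the two product molecules. Three other bonds change their order. C5-C6 rises to a double bond, and this is the vinyl group of the bromostyrene. O1-C2 rises to a double bond, and C2-O8 drops to a single bond. The two oxygens thus exchange places at C2: O1, singly bonded in the ester, is the carbonyl oxygen of formic acid, and O8, doubly bonded in the ester, is its hydroxyl oxygen.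

The groups at the reacting atoms can also be read as drawn. C5 carries the aryl ring directly, along with two hydrogens, of which H5 is one. That ring is a benzene ring of six carbons, and its bromine stands para to the point where C5 is attached, so bromine sits on no reacting atom. C6 carries two hydrogens and O1, and no other group. C2 carries one hydrogen and the two oxygens, which makes it a formyl carbon with no carbon substituent. In the bromostyrene, C5 keeps the aryl ring and one hydrogen, and C6 is a methylene end.

At the saddle point, H5, C5, C6, O1, C2 and O8 form a ring of six atoms. The drawn structures fix the two ends of the step. They leave open how far H5-O8, H5-C5 and C6-O1 have come at the saddle point. The calculation follows the path from that saddle point down to both ends, and the question is where along it the saddle point of this step stands, and where that places the step within its class.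

At B3LYP-D3(BJ)/def2-SVP in the gas phase: electronic energies, counted from the minimum at the reactant end of the path; a bond's progress is the share made of its change in Wiberg bond order between the path's two ends. This step's barrier is 44.8 kcal/mol and its reaction energy +7.8 kcal/mol. The saddle point in numbers: H5-O8 1.27 Å (bond order 0.40), H5-C5 1.36 Å (bond order 0.41) and C6-O1 1.93 Å (bond order 0.42). 53%: so far, on the mean, the three forming and breaking bonds have come at the saddle point; over 208 steps of the class, computed alike, the median is 53%, and the middle eight tenths run from 50% to 55%: this step lies inside that span. Halved at the median of their reaction energies, +8.8 kcal/mol, these steps show a median of 52% at the saddle points of the less uphill half and of 53% in the other half: within a point of each other: in this class the two halves do not part; this step is of the less uphill half. Three classes computed alike, in the order of their median reaction energies, each with that median and with the median of how far the bonds have come at its saddle points: 78 steps of the kind an oxidation of a sulfide or thiophene at sulfur by a peracid: -41.9 kcal/mol, 26%; 337 steps of the kind a retro-Diels-Alder loss of dinitrogen from a 3,6-dihydropyridazine to a diene: -31.5 kcal/mol, 39%; this step's own class, 208 steps: +8.8 kcal/mol, 53%. Within 3 points of the median of this step's class: there lie eight of ten or more of its steps, and so much a next step of the class has to allow for. At the more reliable ωB97M-V/def2-TZVP the median reaction energy for the oxidation of a sulfide or thiophene at sulfur by a peracid would be about -52 kcal/mol in place of -41.9 kcal/mol.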